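Let us begin with what the forecaster could see. It had the structures, the bonds that change, the level and the medium. It had no number of the calculation: no barrier, no length, no bond order.

So we write on the board what it had. The step as drawn is `FC(F)(F)/[CH:6]=[CH:1]/COC/[CH:9]=[CH:7]/[CH:8]=[CH:2]/Cl>>FC(F)(F)[C@@H:6]1[C@H:1]2COC[C@H:9]2[CH:7]=[CH:8][C@H:2]1Cl`.

As drawn, from left to right, this step is an intramolecular Diels-Alder reaction.

Let us read the left side along the chain. C9, C7, C8 and C2 form the conjugated stretch, with chlorine on C2. C1 and C6 are the alkene, with the trifluoromethyl group on C6. A methylene, an oxygen and a second methylene link C1 to C9. Two bonds form, C9-C1 and C2-C6. C7-C8 rises to a double bond, while C9-C7, C8-C2 and C1-C6 each drop to a single bond. The product has a six-membered carbon ring fused to a five-membered ring that holds the oxygen.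

Now the forecaster's reasoning, as we would retell it. The forecaster reasoned that the trifluoromethyl group would withdraw electron density from C1-C6. It judged that the pairing would lack a strong acceptor such as a carbonyl. It thought the short tether would constrain the approach and raise the barrier. From these points the forecaster inferred a figure for the barrier. The forecaster reasoned that the tether would shorten C9-C1. It expected C2-C6 to be the longer of the two, because that bond would join the two substituted ends. The forecaster pictured the pi system partly converted at the saddle point. The forecaster concluded that the transition state would be central.

Now we turn to the calculation, and to what the saddle point looks like. It has a single imaginary frequency of 446i cm-1, and along the path the bonds change in one stage. C9-C1 makes up 51% of the stretching of the two forming bonds in the imaginary mode, and C2-C6 makes up 49% of the stretching of the two forming bonds in the imaginary mode.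

We take the lengths one at a time. The bond between the two ends of the tether shows C9-C1 at 2.15 Å at the transition state. The forecast of 2.22 Å for C9-C1 is 0.07 Å longer than the calculated value and counts as a hit. The other forming bond comes in with C2-C6 at 2.36 Å. The forecast of 2.40 Å for C2-C6 is 0.04 Å longer than the calculated value and counts as a hit. For scale, we set beside these C9-C1 at 1.55 Å at the product end of the path and C2-C6 at 1.54 Å.

How far have the bonds come at the saddle point? We need one convention on the board: by bond order is meant the Wiberg bond order in the IAO basis, by charge the IAO charge, at B3LYP-D3(BJ)/def2-SVP. The forming bonds carry a bond order of 0.38 for C9-C1 at the transition state and a bond order of 0.32 for C2-C6. Along the chain we find a bond order of 1.40 for C7-C8, a bond order of 1.44 for C9-C7 and a bond order of 1.47 for C8-C2. The alkene stands at a bond order of 1.47 for C1-C6. The two forming bonds have made 35% of their change in bond order on average. The blind forecast that the transition state would be central does not hold: the saddle point is early.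

That leaves the energy, and one more convention: energies are given in electronic energy at ωB97M-V/def2-TZVP//B3LYP-D3(BJ)/def2-SVP in the gas phase and a barrier is counted from the reactant at its lowest located minimum, unless something else is named. Between the two ends of the step, the calculation places a reaction energy of -38.7 kcal/mol between the reactant and the product, each at its lowest located minimum, in electronic energy at ωB97M-V/def2-TZVP//B3LYP-D3(BJ)/def2-SVP in the gas phase. The climb to the saddle point comes out as a 28.1 kcal/mol barrier above the reactant at its lowest located minimum, in electronic energy at ωB97M-V/def2-TZVP//B3LYP-D3(BJ)/def2-SVP in the gas phase. The blind forecast of 28.0 kcal/mol for the barrier in electronic energy above the reactant at its lowest located minimum at ωB97M-V/def2-TZVP//B3LYP-D3(BJ)/def2-SVP in the gas phase lies 0.1 kcal/mol under the calculated value and counts as a hit.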